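`O=[C:5]1[CH2:1][CH:2]=[CH:7][C@H:3](C2CCCC2)[O:6]1>>O=[C:5]=[O:6].C1CCC(/[CH:3]=[CH:7]\[CH:2]=[CH2:1])C1`

`O=[C:5]1[CH2:1][CH:2]=[CH:7][C@@H:3](c2ccccn2)[O:6]1>>O=[C:5]=[O:6].c1ccc(/[CH:3]=[CH:7]\[CH:2]=[CH2:1])nc1`

The two reactions shown share their class: either one, taken from left to right as drawn, is a retro-hetero-Diels-Alder loss of carbon dioxide from a 3,6-dihydro-2-pyranone to a diene.

The same core reacts in the cyclopentyl member and the 2-pyridyl member. On the left-hand side of each stands one molecule, with a six-membered ring of five carbons and one oxygen. C5 is the carbonyl carbon, bonded to the ring oxygen O6 and to the methylene C1. C2 and C7 are the two ends of the ring's carbon-carbon double bond, and C3 closes the ring between C7 and O6. On the right-hand side of each stand two molecules: carbon dioxide and an open-chain diene. Two ring bonds are gone, as C1-C5 and C3-O6 break. No bond on the right joins two atoms that were unbonded on the left. C5, O6 and the carbonyl oxygen make up the carbon dioxide, where O6-C5 rises to a double bond. In the diene, C1-C2 and C7-C3 each rise to a double bond, and C2-C7 drops to a single bond. The one group changed stands on C3: a cyclopentyl group in the cyclopentyl member, and in the 2-pyridyl member a pyridine ring joined through the carbon next to its nitrogen. It sits directly on an atom whose bonds change on both sides: on the left on C3 bonded to O6, on the right on C3 at the end of the diene.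

Either member's reaction energy is a difference between the separate, relaxed molecules of the two sides: right-hand side less left-hand side; the same structures, those optimised at B3LYP-D3(BJ)/def2-SVP, are used at both levels; reaction energies are ranked with their signs, the more negative being the lower, and not ranked at 1.0 kcal/mol or less apart; the reaction energies compared are electronic ones, for the gas phase.

At B3LYP-D3(BJ)/def2-SVP the reaction energy of the cyclopentyl member is 4.9 kcal/mol and that of the 2-pyridyl member -1.2 kcal/mol; the difference comes to 6.1 kcal/mol, and the lower value belongs to the 2-pyridyl member.

At ωB97M-V/def2-TZVP, 4.9 kcal/mol is computed as the reaction energy of the cyclopentyl member, 1.8 kcal/mol as that of the 2-pyridyl member: the 2-pyridyl member is lower in reaction energy by 3.1 kcal/mol.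

Subtracting the cyclopentyl member's reaction energy from the 2-pyridyl member's gives the energy of a formal exchange: the 2-pyridyl member's reaction forwards, the cyclopentyl member's backwards.

The step from B3LYP-D3(BJ)/def2-SVP to ωB97M-V/def2-TZVP changes the reaction energy of the cyclopentyl member by 0.0 kcal/mol and that of the 2-pyridyl member by +3.0 kcal/mol; that takes the difference from -6.1 kcal/mol to -3.1 kcal/mol: a change of 3.0 kcal/mol.

The count for this class covers 387 pairs built from 306 reactions: the median sizes are 1.3 kcal/mol for the shift of a reaction energy and 0.4 kcal/mol for the change of a difference; in eight pairs out of ten the change stays at 1.2 kcal/mol or less; 285 pairs can be ranked at B3LYP-D3(BJ)/def2-SVP, and at ωB97M-V/def2-TZVP the ranking is unchanged in 254, reversed in none and lost, as too close, in 31; this pair is part of that count.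

If a further pair from the class is to be judged, take the difference as it stands at B3LYP-D3(BJ)/def2-SVP and use that value at ωB97M-V/def2-TZVP: eight pairs out of ten stay within 1.2 kcal/mol; in 254 of the 285 ranked pairs the lower member stays the same; single reaction energies are shifted at least twice as much, 1.3 kcal/mol against 0.4 kcal/mol in the median; whether either level is right in itself, these counts do not say.

For this pair the rule is off by 3.0 kcal/mol, a miss outside the 1.2 kcal/mol that covers eight pairs in ten; the 2-pyridyl member stays the lower member, at B3LYP-D3(BJ)/def2-SVP and at ωB97M-V/def2-TZVP.

How often such an estimate holds was counted on some computed cases of the class; for further cases it may hold less often.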